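Take a seat and look at the two reactions I have put up, each with numbers on the atoms that take part. The first reaction is `C=[CH:7]/[C:9](C)=[NH+:13]\[CH2-:3]>>C=[C:7]=[C:9](C)[NH:13][CH3:3]`, and the second reaction is `[H]/[O+:1]=[C-:2]\[C:12](C)(N)[CH:11]=C=C>>C=C=[CH:11]/[C:2]([OH:1])=[C:12](\C)N`.

What goes in on the left of the first reaction? One small molecule of six heavy atoms, drawn with two formal charges. Start at the vinyl group, whose inner carbon is C7. That carbon holds the hydrogen H7 and is joined to C9. C9 bears a methyl group and a double bond to the nitrogen N13. N13 has a hydrogen of its own and a formal plus charge. Beyond it stands C3, a methylene end with a formal minus charge. The plus and the minus sit on neighbouring atoms, at the end of the chain away from the vinyl group.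

Now follow H7. C7-H7 breaks and C3-H7 forms, and the hydrogen has changed carbons. Two atoms lie between those carbons, C9 and N13. C9-C7 rises to a double bond. C7 then stands at the centre of an allene unit, two double bonds sharing one carbon, with the end of the vinyl group on one side and C9 on the other. The link between C3 and N13 is a single line on both sides of the arrow. On the right, C3 has three hydrogens and is a methyl group on nitrogen. N13 keeps its own hydrogen, and it now holds three single bonds: to C9, to C3 and to that hydrogen. Both formal charges are gone, and the product is a neutral amine with an allene unit ending at C9. The allene unit and the third hydrogen on C3 are what the right side has and the left side lacks.

Each barrier is counted from the minimum at the reactant end of the path; all stand at ωB97M-V/def2-TZVP on geometries from B3LYP-D3(BJ)/def2-SVP in the gas phase. A frequency calculation at B3LYP-D3(BJ)/def2-SVP gives the zero-point and thermal terms; the temperature is 298.15 K. The first reaction's barrier in kcal/mol: electronic energy 22.8; with zero-point energy 20.0; enthalpy 19.5; free energy (harmonic, 1 atm) 20.7; free energy (low modes after Grimme, 1 M) 20.4.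

Turn now to the drawing of the second reaction. What enters on its left? One molecule of eight heavy atoms, and it too has two formal charges. O1 carries a hydrogen and a formal plus charge. A double bond joins O1 to C2, and C2 carries the formal minus charge. C2 has one other neighbour, C12. C12 holds four groups: C2, a methyl group, an amino group and C11. C11 has one hydrogen and opens an allene unit that runs on to a methylene end.

Watch C11. C12-C11 breaks and C2-C11 forms, and the allene unit has changed its carbon. C12 and C2 are neighbours, with nothing between them. C2-O1 drops to a single bond. C2-C12 rises to a double bond. On the right, O1 belongs to a neutral hydroxy group, still with its hydrogen, and both formal charges are gone. C2 bears that hydroxy group and the allene unit. C12 keeps its methyl and amino groups and is the other end of the carbon-carbon double bond. At the transition state, three of the four named atoms, C2, C11 and C12, form a ring, and C2-O1 lies outside it.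

The second reaction's barrier in kcal/mol: electronic energy 26.5; with zero-point energy 25.3; enthalpy 25.3; free energy (harmonic, 1 atm) 25.8; free energy (low modes after Grimme, 1 M) 25.5.

Go back to the left side of each arrow, where one drawn species stands. A move of the standard state from 1 atm to 1 M changes neither free-energy barrier: one species goes in and one saddle point comes out in each reaction. The low modes' treatment after Grimme moves the first reaction's barrier by about -0.2 and the second's by about -0.3 kcal/mol in the last step, apart from the standard state.

Now lay the two drawings next to each other and read across. Both reactants carry a formal plus charge on an atom other than carbon, with a formal minus charge on the carbon beside it, and both products are neutral. Each reaction forms one bond and breaks one, and in each a carbon-carbon single bond rises to a double bond. In each, one carbon bears both a methyl group and a nitrogen. Both drawings hold an allene unit on the right, but the first reaction builds its unit in the step, while the second reaction carries its unit in from the left. The drawings part in much else. The atom that changes place in the first reaction is a hydrogen, and it crosses two atoms. The atom that changes place in the second reaction is a carbon, and it takes its allene unit along to the neighbouring carbon. The nitrogen stands inside the reacting chain of the first reaction, while the amino group of the second reaction stays a side group. Keep your eye on the atoms at the changing bonds of each drawing.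

Side by side, in the first reaction a hydrogen is among the atoms whose bonds form or break, in the second reaction none is; both start from one molecule and end as one; the two are paired because their electronic barriers lie within 5.0 kcal/mol, their heavy atoms within three, they share no molecule and are not of one class. The second reaction's barrier is the higher in both: by 3.7 kcal/mol in electronic energy and by 5.1 kcal/mol in free energy (low modes after Grimme, 1 M), a gap wider by 1.4 kcal/mol. Step by step, the first reaction's barrier less the second's changes by -1.6 with zero-point energy, by -0.5 on the way to enthalpy, by +0.7 on the way to free energy and by 0.0 kcal/mol in the last step: together -1.4 kcal/mol, from -3.7 kcal/mol in electronic energy to -5.1 kcal/mol in free energy (low modes after Grimme, 1 M); a plus raises the first reaction's barrier against the second's. No other step moves the gap as far as zero-point energy does; in 74 of every 100 pairs of this kind (a hydrogen at the changing bonds in one reaction alone; both from one molecule to one) drawn as this one is, computed alike, in which one step leads at all, the same step leads; zero-point energy and the step to free energy pull against each other. Adding zero-point energy moves the first reaction's barrier by -2.8 and the second reaction's by -1.2 kcal/mol: the first reaction's step is the lower by 1.6 kcal/mol.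

The bond C7-H7 links H7 to the inner carbon of the vinyl group, right next to C9, on the left of the arrow. The first reaction has nine modes above 2,500 cm-1 in the reactant and eight at the saddle point; the second has nine and nine; in both the first count equals the number of bonds to hydrogen atoms; in the first reaction one bond to hydrogen breaks, C7-H7, and one such mode is missing at the saddle point; in the second reaction none breaks and none is missing. Every hydrogen of the second reaction keeps its partner atom from left to right. The first reaction's zero-point step has -4.9 from the modes above 2,500 cm-1 and +2.1 kcal/mol from all other modes together, the second's +1.0 and -2.2 kcal/mol: the part of the modes above 2,500 cm-1 is the lower in the first reaction, by 5.9 kcal/mol. Our pair has its moving hydrogen, H7, on the side of the first reaction. In this pair, as in 79 of 100 of its kind, the lower zero-point step is that of the reaction with a hydrogen among the atoms whose bonds form or break; here every pair of the kind is counted, whichever step leads, and only the two zero-point steps are compared. The modes above 2,500 cm-1 are the stretches of the bonds to hydrogen; in the first reaction the hydrogen whose bond breaks has no such stretch at the saddle point, and that stretch's zero-point energy comes off the barrier; of the 5.9 kcal/mol that the modes above 2,500 cm-1 put between the two zero-point steps, all other modes together take back 4.3 kcal/mol.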